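I begin with what the forecaster had in front of it. It had the structures, the bonds that change, the level and the medium. It had no number of the calculation.

I write the step down: `CC(C)(C)[C:7](=[CH2:3])[CH2:8][S@:5](C)=[O:2]>>CC(C)(C)[C:7]([CH2:3][O:2][S:5]C)=[CH2:8]`. The step drawn here, read from left to right, is a [2,3]-sigmatropic rearrangement of an allylic sulfoxide or selenoxide (the Mislow-Evans type).

Now I read the drawing, atom by atom. C7 carries the tert-butyl group. C7 is double-bonded to C3 and single-bonded to C8. C8 is bonded to S5. S5 carries a methyl group and O2. That settles the left side. On the right, O2 is bonded to both C3 and S5. The methyl group stays on S5, and the tert-butyl group stays on C7. So C3-O2 forms and C8-S5 breaks. C3-C7 drops to a single bond. C7-C8 rises to a double bond. S5-O2 drops to a single bond. I list the reacting atoms: O2, S5, C8, C7 and C3. They form a ring of five atoms at the transition state. I will use these labels throughout.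

Now the forecaster's reasoning, kept apart from anything computed. I start with the barrier. The forecaster reasoned that the tert-butyl group would stand at the hinge of the ring and away from either terminus. It reasoned that this group should slow the step only modestly. It concluded that the group should nudge the barrier up.

Next comes the look of the transition state. The forecaster assumed that reactant and product should be close in stability. It concluded that the transition state should resemble neither end. The forecaster guessed a central transition state.

Then the lengths. The forecaster reasoned that the large sulfur atom would leave the breaking C8-S5 bond long at the transition state. It expected the forming C3-O2 bond to be the shorter one because small oxygen would have to approach closely before bonding developed.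

I leave the forecast there and open the calculation. I take the geometry first, one bond at a time.

I commit to the breaking bond. The optimised reactant has C8-S5 measuring 1.87 Å at the reactant end of the path. The optimised saddle structure has C8-S5 measuring 2.50 Å at the transition state. The forecast of 2.40 Å for C8-S5 proved 0.10 Å too short, which counts as a hit.

Then the forming bond. In the calculation the same structure has C3-O2 measuring 2.09 Å. The forecast of 2.05 Å for C3-O2 proved 0.04 Å too short, which counts as a hit. The other end of the path gives C3-O2 measuring 1.43 Å at the product end of the path.

Lengths are done. The bond orders are of Wiberg's kind, in the IAO basis and the charges are IAO charges, at B3LYP-D3(BJ)/def2-SVP. At the saddle structure I read C3-O2 with a bond order of 0.35 at the transition state and C8-S5 with a bond order of 0.34. Around the ring I also read C7-C8 with a bond order of 1.44, C3-C7 with a bond order of 1.46 and S5-O2 with a bond order of 1.16.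

How far has each bond come? C3-O2 has made 36% of its change in bond order. C8-S5 has made 59% of its change in bond order. On average the two forming and breaking bonds stand at 47% of their change in bond order. At the transition state, C3-O2 is less advanced than C8-S5. The step carries a synchronicity of 0.76 at the transition state. The blind forecast that the transition state would be central holds: the saddle point is central. The path has a single stage.

Now the charges, atom by atom, each reactant value beside its saddle value. S5 shows S5 with a charge of 1.04 e at the reactant end of the path and then S5 with a charge of 0.66 e at the transition state. O2 shows O2 with a charge of -0.87 e at the reactant end of the path and then O2 with a charge of -0.69 e at the transition state. C3 shows C3 with a charge of -0.29 e at the reactant end of the path and then C3 with a charge of -0.17 e at the transition state. C8 shows C8 with a charge of -0.38 e at the reactant end of the path and then C8 with a charge of -0.28 e at the transition state.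

One question remains: how high is the climb? Here the level is ωB97M-V/def2-TZVP//B3LYP-D3(BJ)/def2-SVP in the gas phase, energies are told in free energy (low modes after Grimme, 1 M) and a barrier is measured from the minimum at the reactant end of the path, save where something else is named. The step faces a barrier that comes to 27.0 kcal/mol above the minimum at the reactant end of the path, in free energy (low modes after Grimme, 1 M) at ωB97M-V/def2-TZVP//B3LYP-D3(BJ)/def2-SVP in the gas phase. The blind forecast of 24.0 kcal/mol for the barrier in free energy (low modes after Grimme, 1 M) above the minimum at the reactant end of the path at ωB97M-V/def2-TZVP//B3LYP-D3(BJ)/def2-SVP in the gas phase proved 3.0 kcal/mol too low.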